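`[CH:6]#[N+:5][CH2-:8].CO[CH:9]=[CH2:2]>>CO[C@@H:9]1[CH:6]=[N:5][CH2:8][CH2:2]1`

`[CH:6]#[N+:5][CH2-:8].N#CC[CH:9]=[CH2:2]>>N#CC[C@H:9]1[CH:6]=[N:5][CH2:8][CH2:2]1`

The two reactions shown share their class: either one, taken from left to right as drawn, is a 1,3-dipolar cycloaddition of a nitrile ylide to an alkene.

The two structures differ in the group on C9: a methoxy group in the methoxy member, a cyanomethyl group in the cyanomethyl member. On the left-hand side of each reaction stand two separate molecules: the nitrile ylide, a chain of C6, N5 and C8 with a positive formal charge on N5 and a negative one on C8, and an alkene whose double bond joins C9 and C2. On the right-hand side stands one neutral molecule, a five-membered ring of C9, C6, N5, C8 and C2. Two bonds form, C6-C9 and C8-C2, and C9-C2 drops to a single bond. The triple bond at C6 is gone, and a double bond from that carbon to N5 stands in the ring. The changed group is attached directly to C9, an atom whose bonds change, on the left-hand side and on the right-hand side alike.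

What is compared throughout is the reaction energy at B3LYP-D3(BJ)/def2-SVP in the gas phase; one definition serves both members: right-hand side less left-hand side, taken between the separate, relaxed molecules of the two sides; structures are not part of the comparison: reactants and products are those of B3LYP-D3(BJ)/def2-SVP, and so are the harmonic frequencies; two reaction energies within 1.0 kcal/mol of each other are too close to call; otherwise the more negative one is named as the lower; in the zero-point-corrected energy each molecule's electronic energy is raised by the zero-point energy of its harmonic vibrations.

For the reaction energy in electronic energy the calculation returns -64.4 kcal/mol for the methoxy member and -70.5 kcal/mol for the cyanomethyl member; the difference comes to 6.1 kcal/mol, and the lower value belongs to the cyanomethyl member.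

The methoxy member's reaction energy in the zero-point-corrected energy amounts to -58.3 kcal/mol, the cyanomethyl member's to -64.0 kcal/mol: the cyanomethyl member is lower in reaction energy by 5.7 kcal/mol.

The difference, the cyanomethyl member's reaction energy less the methoxy member's, is itself a reaction energy: that of a formal exchange, the cyanomethyl member's reaction run forwards and the methoxy member's run backwards.

From electronic energy to the zero-point-corrected energy, +6.1 kcal/mol is the shift of the methoxy member's reaction energy and +6.5 kcal/mol that of the cyanomethyl member's: the difference goes from -6.1 kcal/mol to -5.7 kcal/mol, a change of 0.4 kcal/mol.

The count for this class covers 328 pairs built from 315 reactions: 0.2 kcal/mol is the median size of a difference's change, 6.1 kcal/mol that of a reaction energy's shift; in eight pairs out of ten the change is 0.4 kcal/mol or less; ranking is possible in electronic energy for 225 pairs: in the zero-point-corrected energy the ranking comes out the same in 219, opposite in none, too close to call in 6; this pair is one of the pairs counted for the class.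

On a further pair from this class, take the difference in the zero-point-corrected energy to be its value in electronic energy: within 0.4 kcal/mol of that value eight times out of ten; the ranking is kept in 219 of 225 ranked pairs; for a single reaction energy the median shift is 6.1 kcal/mol: at least twice a difference's 0.2 kcal/mol; whether the harmonic treatment is right in itself, these counts do not say.

Held against that rule, this pair's difference changes by 0.4 kcal/mol, within the rule's 0.4 kcal/mol; and the cyanomethyl member keeps the lower reaction energy from electronic energy to the zero-point-corrected energy.

How often such an estimate holds was counted on some computed cases of the class; for further cases it may hold less often.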